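`C/[N:9]=[N+:2](\C)[N-:6]c1ccccc1.[CH:5]#[CH:1]`

In a ring of five reacting atoms at the saddle point, N9, N2, N6, C1 and C5, the bonds of this step change, and the step as drawn is `C/[N:9]=[N+:2](\C)[N-:6]c1ccccc1.[CH:5]#[CH:1]>>C[N:9]1[N:2](C)[N:6](c2ccccc2)[CH:1]=[CH:5]1`.

The step drawn here, read from left to right, is a 1,3-dipolar cycloaddition of an azimine to an alkyne.

What is the azimine? `C/[N:9]=[N+:2](\C)[N-:6]c1ccccc1` is a chain of three nitrogen atoms. N9, at one end, bears a methyl group and is joined to N2 by a double bond. N2, in the middle of the chain, bears a second methyl group and the formal plus charge. N6, at the other end, is joined to N2 by a single bond and bears a phenyl group and the formal minus charge.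

What is the alkyne? `[CH:5]#[CH:1]` has two carbon atoms, C1 and C5, joined by a triple bond. Each carbon bears one hydrogen and no other group.

Which end meets which? As drawn, N9 meets C5 and N6 meets C1. The two carbons carry the same single hydrogen, so the two ends of the alkyne differ by their labels alone.

Which bonds form? Two do: N9-C5 forms at one end of the chain, and N6-C1 forms at the other. N2 takes no new partner.

What happens to the bonds already there? N9-N2 drops to a single bond, and C5-C1 drops to a double bond. N2-N6 is drawn single on both sides of the arrow. No bond breaks as drawn.

What is new in the product? `CN1C=CN(c2ccccc2)N1C` holds a five-membered ring, closed by the two new bonds. Its formal charges are gone.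

Counted from the separated molecules; in this class two molecules meet at the saddle point; all at B3LYP-D3(BJ)/def2-SVP in the gas phase, the geometries and harmonic frequencies too.

The energy that vibrations keep at absolute zero, the zero-point energy, differs between starting point and saddle point: that difference is added.

In electronic energy 8.3 kcal/mol, with zero-point energy 9.5 kcal/mol: this reaction's correction comes to +1.2 kcal/mol.

338 reactions of the class are counted: their median correction is +1.0 kcal/mol, and four of five run from +0.7 kcal/mol to +1.3 kcal/mol.

Among these reactions a correction of +1.0 kcal/mol brought the electronic barrier to the one with zero-point energy, within a margin of 0.3 kcal/mol, in at least four cases in five.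

This reaction's own sum, 9.3 kcal/mol, misses the computed 9.5 kcal/mol by 0.2 kcal/mol: inside the margin.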